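What has to be known at the outset is the drawing itself: `[BH3-:3][NH3+:9].C[C@@H](CC#N)[CH:6]=[O:2]>>[BH2:3][NH2:9].C[C@@H](CC#N)[CH2:6][OH:2]`. At first sight the forecaster thought the polarity well matched. H3 on boron should carry negative charge and should seek the electrophilic carbon C6. H9 on nitrogen should be acidic and should be drawn to the lone pairs on O2. As drawn, from left to right, this step is a transfer of two hydrogens from an amine borane to a carbonyl group. Partner A is `[BH3-:3][NH3+:9]`, which bears B3, H3, H9 and N9, and partner B is `C[C@H]([CH:6]=[O:2])CC#N`, which bears O2 and C6.

What would all that mean for the height of the barrier? The forecaster reasoned that the two transfers would reinforce each other. It reasoned that a fairly strong boron-hydrogen bond and a nitrogen-hydrogen bond would still have to break. The aldehyde carbon should be a ready target, and the branching next to C6 should add some hindrance. The forecaster judged that these influences would roughly cancel. From all this the forecaster inferred a single figure for the barrier above the complex.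

And what would the structure at the top look like? The forecaster pictured B3-H3 as stretched well past its resting length. It pictured H3-C6 as still long. It reasoned that the forming and breaking bonds would each stand midway, and that the transition state would be central between the two ends.

Each of these claims needs its number, and a number needs its convention. For the energies that come, barriers are counted from the complex of the two partners; unless something else is named they are given in electronic energy, in the gas phase, at ωB97M-V/def2-TZVP//B3LYP-D3(BJ)/def2-SVP. Is there a genuine saddle point to speak of? The optimised structure has a single imaginary frequency of 589i cm-1. How high does it stand? The calculation gives an 11.7 kcal/mol barrier in electronic energy above the complex of the two partners at ωB97M-V/def2-TZVP//B3LYP-D3(BJ)/def2-SVP in the gas phase. The blind forecast of 21.0 kcal/mol for the barrier in electronic energy above the complex of the two partners at ωB97M-V/def2-TZVP//B3LYP-D3(BJ)/def2-SVP in the gas phase was 9.3 kcal/mol too high. And what separates the two ends of the path? Next comes a reaction energy of -19.5 kcal/mol in electronic energy between the minima at the two ends of the path at ωB97M-V/def2-TZVP//B3LYP-D3(BJ)/def2-SVP in the gas phase.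

What do the partners pay to take up their shapes at the top? The electronic distortion energy of partner B at B3LYP-D3(BJ)/def2-SVP in the gas phase, 17.3 kcal/mol, is smaller than that of partner A, 19.9 kcal/mol. Set beside these stands an electronic interaction energy of -44.3 kcal/mol between the two distorted partners at the transition state at B3LYP-D3(BJ)/def2-SVP in the gas phase.

Now the bonds themselves, beginning at boron. The optimised structures give B3-H3 at 1.23 Å at the reactant end of the path and B3-H3 at 1.39 Å at the transition state. The forecast of 1.38 Å for B3-H3 was 0.01 Å too short, which counts as a hit. What of the carbon that receives this hydrogen? The bond that H3 makes there comes to H3-C6 at 1.11 Å at the product end of the path, and the transition state has H3-C6 at 1.35 Å at the transition state. The forecast of 1.50 Å for H3-C6 was 0.15 Å too long. The other hydrogen still needs checking. H9 starts from H9-N9 at 1.03 Å at the reactant end of the path and stands at H9-N9 at 1.13 Å at the transition state. On the oxygen side the path holds H9-O2 at 1.41 Å, against H9-O2 at 0.97 Å at the product end of the path.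

Lengths alone leave open where the electrons go, so two further things have to be known: which way the frontier orbitals point, and how much charge moves. The gap from the HOMO of partner A to the LUMO of partner B at B3LYP-D3(BJ)/def2-SVP, 6.1 eV, is smaller than the gap from the HOMO of partner B to the LUMO of partner A at B3LYP-D3(BJ)/def2-SVP, 7.6 eV. To read the charges and the bond changes, one definition is needed: bond orders are Wiberg bond orders in the IAO basis and charges are IAO charges, at B3LYP-D3(BJ)/def2-SVP. Partner A has given up 0.30 e of charge at the transition state, and partner B has taken up 0.30 e of charge at the transition state. At the boron end the calculation has -0.34 e on B3 at the reactant end of the path and then -0.15 e on B3 at the transition state. At the oxygen end it has -0.41 e on O2 at the reactant end of the path and then -0.56 e on O2 at the transition state.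

That leaves the last question: how far has each bond come at the top of the path? Start with the hydrogen leaving boron. B3-H3 has made 50% of its change in bond order, and H3-C6 has made 48% of its change in bond order. Then take the hydrogen leaving nitrogen. H9-N9 has made 29% of its change in bond order, and H9-O2 has made 29% of its change in bond order. What do the four bonds come to as a set? The four forming and breaking bonds have made 39% of their change in bond order on average. Alongside this stands a synchronicity of 0.83 at the transition state. The blind forecast that the transition state would be central does not hold: this is an early transition state.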